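Let us put on the board what the forecaster could see, and what not. It had the two drawn structures, the list of bonds that change, the method and the medium; it had no energy, no length and no bond order from the calculation. The reactant is `CN[C:8](C(C)[CH3:6])=[O:3]`, an amide whose carbonyl carbon C8 carries an isopropyl group, and C6 is one of the two methyl carbons of that group. The product is `CN[C@@:8]1([OH:3])[C@H](C)[CH2:6]1`, with a three-membered ring as drawn and a hydroxyl group and the methylamino group on the same carbon. Reading across, C8-C6 forms, O3-H6 forms and C6-H6 breaks. The reacting atoms C8, C6, H6 and O3 close a ring of four at the saddle point.

From that picture the forecaster reasoned that a hydrogen passed across four centres would travel at an angle away from linear, with poor overlap while in flight. It reasoned that the carbonyl pi bond would have to be given up before the new carbon-carbon bond could form. The forecaster judged that the product would be a high-energy species, and that the amide's own stabilisation would be gone at the saddle point. On all this it expected a very costly step. The forecaster argued that an energy-consuming step should have a transition state resembling the product, that is, a late one. It pictured the hydrogen still in flight, with the bond to C6 expected to be clearly stretched and the bond to O3 expected to be already short.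

Now we bring in the calculation, geometry to begin with. We start at the hydrogen's old partner: the optimised structures have C6-H6 at 1.10 Å at the reactant end of the path and then C6-H6 at 2.09 Å at the transition state. The forecast of 1.42 Å for C6-H6 was 0.67 Å too short. On the oxygen side the saddle point shows O3-H6 at 1.00 Å, and beyond it comes O3-H6 at 0.97 Å at the product end of the path. For this length, the blind forecast of 1.28 Å for O3-H6 at the transition state was 0.28 Å too long. The ring-closing contact stands as C8-C6 at 2.20 Å, against C8-C6 at 1.51 Å at the product end of the path.

How far has each bond come? A word on definitions: by bond order is meant the Wiberg bond order in the IAO basis, by charge the IAO charge, at B3LYP-D3(BJ)/def2-SVP. In these terms C6-H6 has made 87% of its change in bond order at the transition state, and O3-H6 has made 81% of its change in bond order. For the carbon-carbon bond, C8-C6 has made 31% of its change in bond order. On average the three forming and breaking bonds stand at 66% of their change in bond order. The blind forecast that the transition state would be late holds: this is a late transition state.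

What remains is the height. Our convention: barriers are counted from the minimum at the reactant end of the path; unless something else is named they are given in electronic energy, in the gas phase, at ωB97M-V/def2-TZVP//B3LYP-D3(BJ)/def2-SVP. The computed profile has a barrier in electronic energy above the minimum at the reactant end of the path at ωB97M-V/def2-TZVP//B3LYP-D3(BJ)/def2-SVP in the gas phase that comes to 79.7 kcal/mol. As to that height, the blind forecast of 88.0 kcal/mol for the barrier in electronic energy above the minimum at the reactant end of the path at ωB97M-V/def2-TZVP//B3LYP-D3(BJ)/def2-SVP in the gas phase was 8.3 kcal/mol too high.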